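`C[N+:8]([C-:5](c1ccccc1F)[CH:2]=[CH2:3])=[CH2:6]>>C[N:8]1[C:5](c2ccccc2F)=[CH:2][CH2:3][CH2:6]1`

`C[Si](C)(C)[C-:5]([CH:2]=[CH2:3])[N+:8](C)=[CH2:6]>>C[Si](C)(C)[C:5]1=[CH:2][CH2:3][CH2:6][N:8]1C`

As drawn, from left to right, either reaction is a 1,5-electrocyclisation of a C-vinyl azomethine ylide. The 2-fluorophenyl member and the trimethylsilyl member share one skeleton. N8 carries a methyl group and the formal positive charge, and it is joined by a double bond to the methylene carbon C6. C5 carries the formal negative charge and is joined by single bonds to N8 and to a vinyl group, with C2 as the inner carbon and C3 as the methylene end. The reacting chain thus runs C6, N8, C5, C2, C3. One new bond forms in each reaction: C6-C3 closes the chain into a ring. C5-C2 rises to a double bond, while N8-C6 and C2-C3 each drop to a single bond. No bond breaks as drawn. The one group that is changed sits on C5. In the 2-fluorophenyl member it is a benzene ring with fluorine on the carbon next to the point of attachment; in the trimethylsilyl member it is a silicon atom with three methyl groups, attached to C5 through silicon. C5 is an end of neither side of the new bond: C2 stands between it and C3, and N8 between it and C6. Each product is a neutral five-membered ring with one nitrogen atom, which keeps its methyl group, and the changed group stands on a ring carbon of the double bond.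

Either member's barrier starts from the reactant at its lowest located minimum; the geometries come from the gas phase for both media; every barrier below is an electronic energy at B3LYP-D3(BJ)/def2-SVP; which barrier is the lower is said only for gaps over 1.0 kcal/mol. For the 2-fluorophenyl member the barrier in the gas phase is 12.0 kcal/mol, for the trimethylsilyl member it is 9.2 kcal/mol, a gap of 2.8 kcal/mol with the trimethylsilyl member as the lower. The 2-fluorophenyl member's barrier stands at 11.9 kcal/mol and the trimethylsilyl member's at 9.6 kcal/mol in a conductor-like polarizable continuum model of toluene; the gap is 2.3 kcal/mol, and the lower barrier is the trimethylsilyl member's. The change from the gas phase to the conductor-like model of toluene moves the 2-fluorophenyl member's barrier by -0.1 kcal/mol and the trimethylsilyl member's by +0.4 kcal/mol; with its sign, as the trimethylsilyl member's barrier less the 2-fluorophenyl member's, the gap reads -2.8 kcal/mol and then -2.3 kcal/mol: a move of 0.5 kcal/mol. For the 141 pairs counted in this class, which 99 reactions make up, by size, the median move is 0.2 kcal/mol for a barrier and 0.2 kcal/mol for a gap, and eight gaps of ten move by 0.5 kcal/mol or less; 72 of the pairs have a gap that is called in the gas phase: in the conductor-like model of toluene the order is kept in 62 of these, turned round in none and too close to call in 10; this pair is one of those counted. Should a further pair of this class come up, the gap in the gas phase carries over to the conductor-like model of toluene as it is, within 0.5 kcal/mol in eight cases of ten; a barrier's own median move, 0.2 kcal/mol, does not exceed a gap's 0.2 kcal/mol; what is counted is what the change of medium does to a pair's gap, not the error of the continuum model. Worked on this pair: a move of 0.5 kcal/mol, within the allowance of 0.5 kcal/mol; the pair's order holds: the trimethylsilyl member has the lower barrier in the gas phase and in the conductor-like model of toluene.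

How often such an estimate holds was counted on some computed cases of the class; for further cases it may hold less often.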